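The ring of reacting atoms at the transition state of this step has five members, and the reaction that assembles it is drawn as `C=CC[N+:9](=[CH2:6])[O-:1].CO[C:3](C)=[CH2:4]>>C=CC[N:9]1[CH2:6][CH2:4][C@@:3](C)(OC)[O:1]1`. The left-hand molecule, `C=CC[N+:9](=[CH2:6])[O-:1]`, is a nitrone: N9 carries an allyl group, a double bond to the methylene carbon C6 and a single bond to O1. As drawn, N9 bears a formal positive charge and O1 a formal negative charge. Its partner, `[CH2:4]=[C:3](C)OC`, is an enol ether: C3 carries a methyl group and a methoxy group and is joined by a double bond to the methylene carbon C4. O1, N9 and C6 make a chain of three atoms in the nitrone, and C3 and C4 are the two ends of a double bond in the enol ether. The two ends of the chain meet the two ends of that double bond, and the labelled product fixes the pairing. C6-C4 forms and joins the two methylene carbons. O1-C3 forms and joins the oxygen to the carbon with the methyl and methoxy groups. C6-N9 drops to a single bond, and C4-C3 drops to a single bond. N9-O1 is drawn single on both sides. The double bond of the allyl group carries no labels and stands as drawn in the product, `C=CC[N:9]1[CH2:6][CH2:4][C@@:3](C)(OC)[O:1]1`. That product is a neutral ring of five atoms, running N9, C6, C4, C3, O1 and back to N9, and the formal charges of the nitrone are gone from it. C3 now bears four different groups: O1, C4, the methyl group and the methoxy group. N9 keeps the allyl group and has single bonds to C6 and O1. The transition state of this step is endo. Endo and exo go by the alkene's methyl group here, and not by its ether group.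

No structure was relaxed in a solvent: each number there rests on single points at the gas-phase geometries and is set against the gas phase; energies are electronic, at B3LYP-D3(BJ)/def2-SVP, the barrier counted from the complex of the two partners; 0.5 kcal/mol or less counts as about the same. The calculation finds a barrier of 13.8 kcal/mol in the gas phase. For acetonitrile, the conductor-like model raises the barrier by 0.9 kcal/mol; SMD raises it by 0.7 kcal/mol. For toluene, the conductor-like model raises the barrier by 0.5 kcal/mol; SMD raises it by 0.3 kcal/mol: both count as about the same as in the gas phase. In the conductor-like model the barrier comes out about the same in acetonitrile and in toluene: 0.4 kcal/mol apart. The charges are IAO charges. The labelled atoms are O1, N9 and C6 of the nitrone and C3 and C4 of the enol ether, and at them C6-C4 forms, O1-C3 forms, C6-N9 drops to a single bond and C4-C3 drops to a single bond. Signs aside, the labelled atoms bear 0.21 e less charge at the transition state than at the reactant end of the path. Of every 100 of the 7,221 steps computed alike whose labelled atoms bear over 0.10 e less charge, signs aside, at the transition state, acetonitrile in the conductor-like model lowers the barrier in 31, leaves it about the same in 37 and raises it in 32: this step is one of the 32 with the higher barrier; in SMD acetonitrile raises this step's barrier.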